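Question: for the step `COC[N:5]=[N+:9]=[N-:6].N#CC[CH:3]=[CH2:1]>>COC[N:5]1[N:9]=[N:6][C@H:3](CC#N)[CH2:1]1`, follow the path from the reactant end to the product end, locate the transition state and give its barrier.

Answer: two bonds have to be made, N5-C1 and N6-C3, and as drawn none has to break. C1-C3 drops to a single bond, and so does N5-N9, while N9-N6 is drawn double on both sides. The azide `COC[N:5]=[N+:9]=[N-:6]` is a chain of three nitrogens: N5 carries the methoxymethyl group, N9 is the central atom and N6 the terminal one. The alkene `[CH2:1]=[CH:3]CC#N` has its double bond between C3, which carries the cyanomethyl group, and C1, a methylene end. N5 is joined to C1 in the product `COC[N:5]1[CH2:1][C@@H:3](CC#N)[N:6]=[N:9]1`, and N6 to C3, so the drawn product holds a ring of five atoms: N5, N9, N6, C3 and C1. N9 takes no new bond and stands between N5 and N6 in that ring. The methoxymethyl group stays on N5 and the cyanomethyl group on C3.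

As drawn, from left to right, this step is a 1,3-dipolar cycloaddition of an azide to an alkene.

Now the path. The setting, unless another is named: electronic energy, B3LYP-D3(BJ)/def2-SVP, the gas phase, with a barrier measured from the complex of the two partners. The charges are IAO charges and the bond orders are of Wiberg's kind, in the IAO basis.

The pairs of atoms to look at are N5 with C1 and N6 with C3: at 25% of the stretch of the path in which the bonds change, the electronic energy at B3LYP-D3(BJ)/def2-SVP in the gas phase is 14.3 kcal/mol above the complex of the two partners, with N5-C1 at 2.33 Å (bond order 0.14), N6-C3 at 2.42 Å (0.13).

Where does the transition state lie? The transition state comes at 47% of the stretch of the path in which the bonds change. How high is the barrier there? The calculation finds a barrier that comes to 18.4 kcal/mol above the complex of the two partners, in electronic energy at B3LYP-D3(BJ)/def2-SVP in the gas phase. Beside it, the calculation also has a barrier that comes to 23.2 kcal/mol above the complex of the two partners, in electronic energy at ωB97M-V/def2-TZVP//B3LYP-D3(BJ)/def2-SVP in the gas phase.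

How far have the two forming bonds come at the transition state? At the transition state the two forming bonds stand, on average, at 36% of their change in bond order; under 40% counts as early and over 60% as late, so it is early; the per cent of the stretch measures something else, the place on the way. The path runs in one stage.

N5 with C1 and N6 with C3 are again the atoms to look at on the far side of the transition state: at 97% of the stretch of the path in which the bonds change, the electronic energy at B3LYP-D3(BJ)/def2-SVP in the gas phase is 12.3 kcal/mol below the complex of the two partners, with N5-C1 at 1.60 Å (bond order 0.90), N6-C3 at 1.60 Å (0.91). The point at 97% of that stretch is not the path's end: its energy stands 9.3 kcal/mol above the minimum at the product end of the path. For the whole step the calculation yields a reaction energy of -21.6 kcal/mol between the minima at the two ends of the path, in electronic energy at B3LYP-D3(BJ)/def2-SVP in the gas phase.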